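A: Look at the bonds in `CCOC(=O)/[C:8]([CH3:9])=[CH:4]/[C:2](C)=[N:7]/C>>CCOC(=O)[C:8](=[CH2:9])/[CH:4]=[C:2](/C)[NH:7]C`: H9-N7 has to form and H9-C9 has to break.

B: So H9 leaves the methyl carbon C9 and ends on N7. What happens to the chain between those two atoms?

A: The chain runs C9, C8, C4, C2, N7. C9-C8 rises to a double bond, C8-C4 drops to a single bond, C4-C2 rises to a double bond and C2-N7 drops to a single bond. The ester group stays on C8, and the methyl groups on C2 and N7 stay where they are.

B: That leaves a methylene end at C9 and a nitrogen carrying H9. How do you class the step?

A: The step drawn here, read from left to right, is a [1,5] sigmatropic shift of hydrogen from a methyl group, cis to the imine carbon and facing the lone pair of nitrogen, to the nitrogen of a 1-azadiene, giving a dienamine.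

B: Then three things are open. How high is the saddle point above the reactant? How far does that number move when the method or the basis set changes, or when a continuum medium surrounds the molecule? And where does the product end up against the reactant?

A: Start with the height. The level is ωB97M-V/def2-TZVP//B3LYP-D3(BJ)/def2-SVP in the gas phase, the energies are given in electronic energy and a barrier is counted from the reactant at its lowest located minimum, unless something else is named. For this step the calculation finds a barrier of 27.8 kcal/mol at ωB97M-V/def2-TZVP//B3LYP-D3(BJ)/def2-SVP in the gas phase, in electronic energy, above the reactant at its lowest located minimum.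

B: Keep the same geometries and change the level. What comes out?

A: On the geometries optimised at B3LYP-D3(BJ)/def2-SVP, the saddle point's and those of the minima on both sides, the barrier in electronic energy above the reactant at its lowest located minimum in the gas phase comes to 23.7 kcal/mol at B3LYP-D3(BJ)/def2-SVP, 27.3 kcal/mol at B3LYP-D3(BJ)/6-31G(d), 25.2 kcal/mol at B3LYP-D3(BJ)/def2-TZVP and 27.8 kcal/mol at ωB97M-V/def2-TZVP.

B: Now take the level of the geometries as the reference and change the basis set alone. What is the shift with the first alternative?

A: From B3LYP-D3(BJ)/def2-SVP to B3LYP-D3(BJ)/6-31G(d)//B3LYP-D3(BJ)/def2-SVP the barrier, counted from the reactant at its lowest located minimum, rises by 3.6 kcal/mol; both barriers are in electronic energy in the gas phase.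

B: And with the other one?

A: From B3LYP-D3(BJ)/def2-SVP to B3LYP-D3(BJ)/def2-TZVP//B3LYP-D3(BJ)/def2-SVP the barrier, counted from the reactant at its lowest located minimum, rises by 1.5 kcal/mol; both barriers are in electronic energy in the gas phase.

B: Now the medium. What happens to the barrier once a solvent surrounds the molecule?

A: At B3LYP-D3(BJ)/def2-SVP, in electronic energy, a conductor-like polarizable continuum model of acetonitrile in place of the gas phase moves the barrier, counted from the reactant at its lowest located minimum, by 0.0 kcal/mol: the two values count as about the same. Then, at B3LYP-D3(BJ)/def2-SVP, in electronic energy, the SMD (solvation model based on density) continuum model of acetonitrile in place of the gas phase moves the barrier, counted from the reactant at its lowest located minimum, by 0.1 kcal/mol: the two values count as about the same.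

B: And with the other solvent?

A: At B3LYP-D3(BJ)/def2-SVP, in electronic energy, a conductor-like polarizable continuum model of toluene in place of the gas phase moves the barrier, counted from the reactant at its lowest located minimum, by 0.0 kcal/mol: the two values count as about the same. Then, at B3LYP-D3(BJ)/def2-SVP, in electronic energy, the SMD (solvation model based on density) continuum model of toluene in place of the gas phase moves the barrier, counted from the reactant at its lowest located minimum, by 0.1 kcal/mol: the two values count as about the same.

B: Where does the step lead?

A: The step has a 1.1 kcal/mol reaction energy at B3LYP-D3(BJ)/def2-SVP in the gas phase, in electronic energy, between the minima at the two ends of the path. The calculation finds a 2.2 kcal/mol reaction energy at ωB97M-V/def2-TZVP//B3LYP-D3(BJ)/def2-SVP in the gas phase, in electronic energy, between the minima at the two ends of the path.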